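`COC(=O)c1cccc[c:7]1[O:8][C:1](C)=[S:2]>>COC(=O)c1cccc[c:7]1[S:2][C:1](C)=[O:8]`

`C[C:1](=[S:2])[O:8][c:7]1ccccc1Oc1ccccc1>>C[C:1]([S:2][c:7]1ccccc1Oc1ccccc1)=[O:8]`

Taken from left to right as drawn, each of the two reactions is a 1,3 shift of an aryl group from oxygen to sulfur in O-aryl thiono compounds.

One group separates the two reactions: the methoxycarbonyl member carries a methoxycarbonyl group on the ring that holds C7, and the phenoxy member carries a phenoxy group at the same ring position. On the left-hand side of each reaction, the ring carbon C7 holds O8. O8 is singly bonded to C1, and C1 carries a methyl group and is double-bonded to S2. On the right-hand side of each reaction, C7 holds S2, S2 is singly bonded to C1, and C1 is double-bonded to O8. The right-hand side has a bond that the left-hand side lacks: C7-S2 forms. C7-O8 breaks and is gone from the right-hand side. O8-C1 rises to a double bond, and C1-S2 drops to a single bond. The changed group stands on none of these atoms. On both sides of each reaction it is attached to the ring carbon next to C7: through its carbonyl carbon in the methoxycarbonyl member, through its ether oxygen in the phenoxy member. On the left-hand side, its ring carbon is thus a neighbour of the carbon holding O8; on the right-hand side, a neighbour of the carbon holding S2.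

Either member's reaction energy is a difference between the reactant and the product, each at its lowest located minimum: right-hand side less left-hand side; two reaction energies within 1.0 kcal/mol of each other are too close to call; otherwise the more negative one is named as the lower; neither the kind of energy nor the medium changes: each number is an electronic reaction energy in the gas phase; the structures of reactants and products were optimised once, at B3LYP-D3(BJ)/def2-SVP, and both levels use them.

The reaction energies at B3LYP-D3(BJ)/def2-SVP are -9.0 kcal/mol (the methoxycarbonyl member) and -11.9 kcal/mol (the phenoxy member), so that the phenoxy member lies 2.9 kcal/mol lower.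

The methoxycarbonyl member's reaction energy at B3LYP-D3(BJ)/def2-TZVP amounts to -11.8 kcal/mol, the phenoxy member's to -14.4 kcal/mol, so that the phenoxy member lies 2.6 kcal/mol lower.

Subtracting the methoxycarbonyl member's reaction energy from the phenoxy member's gives the energy of a formal exchange: the phenoxy member's reaction forwards, the methoxycarbonyl member's backwards.

The shifts from B3LYP-D3(BJ)/def2-SVP to B3LYP-D3(BJ)/def2-TZVP are -2.8 kcal/mol (the methoxycarbonyl member) and -2.5 kcal/mol (the phenoxy member); with its sign, the difference is -2.9 kcal/mol before and -2.6 kcal/mol after the change, 0.3 kcal/mol apart.

The count for this class covers 160 pairs built from 145 reactions: a reaction energy shifts by 2.4 kcal/mol in the median, a difference by 0.1 kcal/mol (sizes only); eight in ten differences change by 0.4 kcal/mol at most; ranking is possible at B3LYP-D3(BJ)/def2-SVP for 60 pairs: at B3LYP-D3(BJ)/def2-TZVP the ranking comes out the same in 51, opposite in none, too close to call in 9; the pairs counted for the class include this pair.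

For one more pair from the class, the difference at B3LYP-D3(BJ)/def2-SVP serves as the estimate at B3LYP-D3(BJ)/def2-TZVP, to within 0.4 kcal/mol eight times out of ten; the ranking is kept in 51 of 60 ranked pairs; one reaction energy alone shifts by 2.4 kcal/mol in the median, at least double the 0.1 kcal/mol of a difference; the counts compare one setting with the other and give no verdict on either level.

This pair's own difference changes by 0.3 kcal/mol between the two settings, within the rule's 0.4 kcal/mol; the ranking is the same both times: the phenoxy member lies lower at B3LYP-D3(BJ)/def2-SVP and at B3LYP-D3(BJ)/def2-TZVP.

How often such an estimate holds was counted on some computed cases of the class; for further cases it may hold less often.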